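What sits on the reacting atoms? Read it off the drawing: `F[CH2:7][C:3][Cl:8]>>F/[CH:7]=[CH:3]/[Cl:8]`. The step drawn here, read from left to right, is a 1,2-shift of hydrogen in a singlet carbene. On the left, C3 is the carbene carbon: it is bonded to Cl8 and to C7, and to nothing else. Its neighbour C7 carries the fluorine and two hydrogens, one of them H7. And on the right? You have an ethene with one fluorine and one chlorine: C7 carries the fluorine and one hydrogen, C3 carries Cl8 and the former H7, and the fluorine and Cl8 stand on opposite sides of the double bond as drawn. Which bond is new? H7-C3 forms. Which bond is gone? H7-C7 breaks. H7 passes from C7 to C3. C7-C3, drawn single on the left, rises to a double bond on the right. Both levels are run on one set of geometries, from B3LYP-D3(BJ)/def2-SVP; all energies are electronic energies in the gas phase; by reaction energy is meant the difference between the reactant and the product, each at its lowest located minimum. At M06-2X/def2-TZVP this step's reaction energy is -57.3 kcal/mol; at ωB97M-V/def2-TZVP it is -54.9 kcal/mol, a shift of +2.4 kcal/mol. Among the 117 steps counted for this class, the median shift is +2.5 kcal/mol, with eight of ten between +1.8 kcal/mol and +3.1 kcal/mol; among those counted, this step lies inside that span. Given a further step of the class, the reaction energy at ωB97M-V/def2-TZVP is estimated as the one at M06-2X/def2-TZVP plus 2.5 kcal/mol, with a margin of 0.7 kcal/mol, that span's farthest reach from its median; it is the shift's spread that the margin measures: how near either level comes to the true value is another matter. On this step: -57.3 kcal/mol plus 2.5 kcal/mol gives -54.8 kcal/mol; at ωB97M-V/def2-TZVP the calculation gives -54.9 kcal/mol, 0.1 kcal/mol away, inside the margin.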